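Look at the reactant, `CO[C:7](=[CH2:1])[CH-:5][N+:6]#[C:9]c1ccco1`, and read its groups atom by atom. C7 carries a methoxy group and a double bond to the methylene end, C1. Next to C7 stands C5, a carbon with one hydrogen and a formal negative charge. C5 is bonded to N6, which bears a formal positive charge and a triple bond to C9. And what sits on C9? A furan ring. So the chain has two ends, C1 with its two hydrogens and C9 with its furan ring.

Now take the whole step: `CO[C:7](=[CH2:1])[CH-:5][N+:6]#[C:9]c1ccco1>>CO[C:7]1=[CH:5][N:6]=[C:9](c2ccco2)[CH2:1]1`. The new bond is C9-C1. C5-C7 rises to a double bond, N6-C9 drops from a triple to a double bond, and C7-C1 drops to a single bond. The product has a five-membered ring and carries no formal charges. As drawn, from left to right, this step is a 1,5-electrocyclisation of a C-vinyl nitrile ylide.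

What is open? How high is the barrier, from where do you count it, and how does the number depend on the level?

One convention comes ahead of any energy: unless the sentence names something else, read every energy as electronic energy at ωB97M-V/def2-TZVP on geometries from B3LYP-D3(BJ)/def2-SVP in the gas phase and every barrier as measured from the reactant at its lowest located minimum. How high, then? The calculation finds a barrier of 10.9 kcal/mol in electronic energy above the reactant at its lowest located minimum at ωB97M-V/def2-TZVP//B3LYP-D3(BJ)/def2-SVP in the gas phase.

Where does the count start? One molecule goes in, so you have no separated partners to count from. A second starting point exists all the same, and from it you get a barrier of 10.8 kcal/mol in electronic energy above the minimum at the reactant end of the path at ωB97M-V/def2-TZVP//B3LYP-D3(BJ)/def2-SVP in the gas phase.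

Now keep the geometries and change the level. One set of structures, the saddle point and the minima on both sides as optimised at B3LYP-D3(BJ)/def2-SVP, gives a barrier in electronic energy above the reactant at its lowest located minimum in the gas phase of 13.1 kcal/mol at B3LYP-D3(BJ)/def2-SVP, 11.2 kcal/mol at B3LYP-D3(BJ)/6-31G(d), 12.9 kcal/mol at M06-2X/6-31G(d) and 10.9 kcal/mol at ωB97M-V/def2-TZVP. How far does each shift go from the level of the geometries themselves? Going from B3LYP-D3(BJ)/def2-SVP to B3LYP-D3(BJ)/6-31G(d)//B3LYP-D3(BJ)/def2-SVP, in electronic energy in the gas phase, lowers the barrier, counted from the reactant at its lowest located minimum, by 1.9 kcal/mol. In the same count, going from B3LYP-D3(BJ)/def2-SVP to M06-2X/6-31G(d)//B3LYP-D3(BJ)/def2-SVP, in electronic energy in the gas phase, moves the barrier, counted from the reactant at its lowest located minimum, by 0.2 kcal/mol: the two values count as about the same.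

Where does the step lead? The step shows a -38.0 kcal/mol reaction energy in electronic energy between the minima at the two ends of the path at B3LYP-D3(BJ)/def2-SVP in the gas phase. The step has a -44.2 kcal/mol reaction energy in electronic energy between the minima at the two ends of the path at ωB97M-V/def2-TZVP//B3LYP-D3(BJ)/def2-SVP in the gas phase.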